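A first thought on seeing the structures goes to what must join what: `CCC/[C:5](C)=[S+:2]/[O-:9].C1COC([C:8]#[CH:3])O1>>CCC[C@:5]1(C)[S:2][O:9][C:8](C2OCCO2)=[CH:3]1`. The step drawn here, read from left to right, is a 1,3-dipolar cycloaddition of a sulfine (a thiocarbonyl oxide) to an alkyne. Partner A is `CCC/[C:5](C)=[S+:2]/[O-:9]`, which bears S2, C5 and O9, and partner B is `[CH:3]#[C:8]C1OCCO1`, which bears C3 and C8. C5 bears a methyl group and a propyl group and is double-bonded to S2, which carries O9. C3 is the bare end of the triple bond and holds a hydrogen. C8 carries the acetal, a five-membered ring with two oxygens. The new bonds C5-C3 and O9-C8 form, and the product is a five-membered ring of C5, S2, O9, C8 and C3.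

The forecaster reasoned that an unactivated alkyne would be a sluggish partner. It thought that the acetal would activate it only weakly. The forecaster argued that the alkyne would have to bend at both ends. The forecaster judged that the quaternary centre forming at C5 would add to the cost. Passing from a complex to a cyclic transition state should also cost entropy at room temperature. The forecaster concluded with one figure for the free-energy barrier.

For the new bonds, the forecaster reasoned that the acetal would make C8 the more electrophilic alkyne carbon. In the forecaster's view that carbon would suit the anionic oxygen O9. The forecaster expected the two alkyl groups on C5 to hold back C5-C3. It also reasoned that carbon-carbon bonds in such cycloadditions would form at greater distances than carbon-oxygen bonds. The forecaster concluded that C5-C3 would stand at the longer distance and O9-C8 at the shorter one. The forecaster pictured a transition state in the central part of the path, with both new bonds still long and the alkyne already bent.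

Now the calculation. The path has a single stage. The optimised structure has C5-C3 at 2.21 Å at the transition state. The forecast of 2.30 Å for C5-C3 is 0.09 Å longer than the calculated value and counts as a hit. At the oxygen end the same structure shows O9-C8 at 2.19 Å. The forecast of 2.15 Å for O9-C8 is 0.04 Å shorter than the calculated value and counts as a hit. For scale, the finished ring comes with C5-C3 at 1.51 Å at the product end of the path and O9-C8 at 1.36 Å.

How far have the bonds come? By bond order is meant the Wiberg bond order in the IAO basis, by charge the IAO charge, at B3LYP-D3(BJ)/def2-SVP. The saddle point has C5-C3 with a bond order of 0.34 at the transition state and O9-C8 with a bond order of 0.27. The bonds already present in the partners come in at C5-S2 with a bond order of 1.29, C3-C8 with a bond order of 2.49 and S2-O9 with a bond order of 1.15. C5-C3 has made 33% of its change in bond order, and O9-C8 has made 25% of its change in bond order. On average the two forming bonds stand at 29% of their change in bond order. The forming pair comes with a synchronicity of 0.86 at the transition state. The blind forecast that the transition state would be central does not hold: this is an early transition state.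

Between the two partners, the saddle point shows a net charge of -0.01 e on partner A at the transition state and a net charge of 0.01 e on partner B at the transition state.

Now the energies. Barriers are counted from the complex of the two partners; unless something else is named they are given in free energy (harmonic, 1 M), in the gas phase, at ωB97M-V/def2-TZVP//B3LYP-D3(BJ)/def2-SVP. The step as a whole comes with a reaction energy in free energy (harmonic, 1 M) between the minima at the two ends of the path at ωB97M-V/def2-TZVP//B3LYP-D3(BJ)/def2-SVP in the gas phase that comes to -38.2 kcal/mol. In the calculation, the barrier in free energy (harmonic, 1 M) above the complex of the two partners in the gas phase, always with the saddle point and the minima on both sides as optimised at B3LYP-D3(BJ)/def2-SVP, comes to 24.9 kcal/mol at B3LYP-D3(BJ)/def2-SVP, 28.7 kcal/mol at B3LYP-D3(BJ)/def2-TZVP, 26.7 kcal/mol at M06-2X/6-311+G(d,p), 30.5 kcal/mol at M06-2X/def2-TZVP and 30.4 kcal/mol at ωB97M-V/def2-TZVP. The blind forecast of 26.0 kcal/mol for the barrier in free energy (harmonic, 1 M) above the complex of the two partners at ωB97M-V/def2-TZVP//B3LYP-D3(BJ)/def2-SVP in the gas phase lies 4.4 kcal/mol under the calculated value.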